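Which bonds change in the step `C[C:4](C)=[N+:2]=[N-:1].CS/[CH:5]=[CH:3]/C>>CS[C@@H:5]1[C:4](C)(C)[N:2]=[N:1][C@H:3]1C`, and how high is its barrier?

The ring in which the bonds change has five atoms at the saddle point: C4, N2 and N1 from `C[C:4](C)=[N+:2]=[N-:1]`, and C5 and C3 from `C/[CH:3]=[CH:5]/SC`. Going round it, C4 meets C5, C5 is bonded to C3, C3 meets N1, N1 is bonded to N2, and N2 is bonded to C4. In `C[C:4](C)=[N+:2]=[N-:1]` the three atoms form a chain: C4 carries two methyl groups and is doubly bonded to N2, N2 bears a formal positive charge and is doubly bonded to N1, and the terminal N1 bears a formal negative charge. In `C/[CH:3]=[CH:5]/SC` C5 and C3 share a double bond; C5 carries a hydrogen and the methylthio group, C3 carries a hydrogen and a methyl group, and the two groups stand trans across the double bond as drawn.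

The product `CS[C@H:5]1[C@H:3](C)[N:1]=[N:2][C:4]1(C)C` gives the orientation: C4 binds C5, the carbon with the sulfur, and N1 binds C3, the carbon with the methyl group. So two bonds form, C4-C5 and N1-C3, and the chain and the double bond close into a five-membered ring. C4-N2 drops to a single bond, and C5-C3 drops to a single bond. N2-N1 is drawn as a double bond on both sides of the arrow, and the formal charges on N2 and N1 are gone in the product. The drawn double bonds count three on the left and one on the right, with two new single bonds in their place. C4 ends with four neighbours, two methyl carbons, N2 and C5; C5 and C3 each end with four neighbours as well, and both are stereocentres as drawn. Nothing breaks outright in this step, no hydrogen moves, and the methyl groups and the sulfur stay where they are attached.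

That is the whole change of bonds, and the remaining question is the height of the barrier.

Energies are electronic, at B3LYP-D3(BJ)/def2-SVP; the barrier is counted from the complex of the two partners; each number in a solvent rests on single points at the gas-phase geometries and is set against the gas phase; 0.5 kcal/mol or less counts as about the same. For the step as drawn the calculation gives a barrier of 19.5 kcal/mol in the gas phase. The conductor-like model lowers the barrier by 0.2 kcal/mol in acetonitrile and lowers it by 0.1 kcal/mol in toluene: both count as about the same as in the gas phase. SMD lowers the barrier by 0.1 kcal/mol in acetonitrile and raises it by 0.1 kcal/mol in toluene: both count as about the same as in the gas phase. For each solvent the two continuum models, the conductor-like one and SMD, give barriers within 0.5 kcal/mol of each other. The charges are IAO charges. The labelled atoms are C4, N2 and N1 of the diazo chain and C3 and C5 of the carbon-carbon double bond: at them C4-C5 and N1-C3 form, C4-N2 and C5-C3 drop to single bonds, and N2-N1 stays drawn as a double bond. Signs aside, the labelled atoms bear 0.21 e less charge at the transition state than at the reactant end of the path. In every 100 steps computed alike whose labelled atoms bear over 0.10 e less charge, signs aside, at the transition state, acetonitrile in the conductor-like model lowers the barrier in 31, raises it in 33 and leaves it about the same in 36: this step belongs to the 36 with about the same barrier; in SMD acetonitrile leaves this step's barrier about the same.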